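`O=C1C=CC(=O)[CH:9]=[C:3]1Cl.C[C:10](=[O:5])[O:2][OH:1]>>O=C1C=CC(=O)[C@@H:9]2[C@@:3]1(Cl)[O:1]2.C[C:10]([OH:5])=[O:2]`

`O=C1C=CC(=O)[CH:9]=[C:3]1Cl.FC(F)(F)[C:10](=[O:5])[O:2][OH:1]>>O=C1C=CC(=O)[C@H:9]2[C@:3]1(Cl)[O:1]2.FC(F)(F)[C:10]([OH:5])=[O:2]`

The two reactions drawn here belong to one class: read from left to right, each is an epoxidation of an alkene by a peracid (the Prilezhaev reaction).

Same in both: the alkene partner, a para-benzoquinone carrying one chlorine. Its six-membered ring holds two ketone carbonyls opposite each other and two carbon-carbon double bonds. The double bond that reacts joins C3, which bears the chlorine, to C9, which bears a hydrogen. The other one stays as drawn. The oxidant in each reaction is a peracid: C10 has a double bond to O5 and a single bond to O2, O2 is joined to O1, and O1 carries H1.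

Three bonds form, C3-O1, C9-O1 and H1-O5, and two break, O1-H1 and O1-O2. C3-C9 drops to a single bond, C10-O5 drops to a single bond, and O2-C10 rises to a double bond.

The one group changed is the group on C10: a methyl group in the methyl member, which uses peracetic acid, and a trifluoromethyl group in the trifluoromethyl member, which uses trifluoroperacetic acid. C10 keeps the same neighbours from start to end, and the group itself takes part in none of the bond changes. Between the group and O1 stand C10 and O2.

One product is the chloro epoxide, a three-membered ring of two carbons and one oxygen fused to the six-membered ring. The other is the carboxylic acid: acetic acid from the methyl member, trifluoroacetic acid from the trifluoromethyl member.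

Either member's barrier starts from the separated molecules; the barriers are told in electronic energy, in the gas phase; no lower barrier is named where the two lie within 1.0 kcal/mol; no structure is optimised anew for either level: the geometries are those of B3LYP-D3(BJ)/def2-SVP.

At B3LYP-D3(BJ)/def2-SVP, the methyl member has a barrier of 17.5 kcal/mol and the trifluoromethyl member one of 13.3 kcal/mol: the two lie 4.2 kcal/mol apart, and the trifluoromethyl member has the lower barrier.

At B3LYP-D3(BJ)/def2-TZVP the calculation gives 20.7 kcal/mol for the methyl member and 16.0 kcal/mol for the trifluoromethyl member: the two lie 4.7 kcal/mol apart, and the trifluoromethyl member has the lower barrier.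

Between B3LYP-D3(BJ)/def2-SVP and B3LYP-D3(BJ)/def2-TZVP the two barriers move by +3.2 kcal/mol (the methyl member) and +2.7 kcal/mol (the trifluoromethyl member); with its sign, as the trifluoromethyl member's barrier less the methyl member's, the gap reads -4.2 kcal/mol and then -4.7 kcal/mol: a move of 0.5 kcal/mol.

Taking the counted pairs of the class together, 551 pairs of 404 reactions, by size, the median move is 1.8 kcal/mol for a barrier and 0.5 kcal/mol for a gap, and eight gaps of ten move by 1.0 kcal/mol or less; of the 390 pairs whose gap is called at B3LYP-D3(BJ)/def2-SVP, the order is kept at B3LYP-D3(BJ)/def2-TZVP by 355, turned round by none and too close to call for 35; this pair is among those counted.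

When a further pair of the class is taken up, what the gap is at B3LYP-D3(BJ)/def2-SVP serves as the estimate at B3LYP-D3(BJ)/def2-TZVP, and 1.0 kcal/mol is what eight of ten keep within; a single barrier is another matter: its median move, 1.8 kcal/mol, is at least twice the gap's, 0.5 kcal/mol; these numbers are on the change of level alone, not on how true either level is.

This pair's own move of the gap, 0.5 kcal/mol, lies within the 1.0 kcal/mol of eight in ten; and the order stands: the lower barrier is the trifluoromethyl member's at B3LYP-D3(BJ)/def2-SVP and at B3LYP-D3(BJ)/def2-TZVP.

How often such an estimate holds was counted on some computed cases of the class; for further cases it may hold less often.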